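Start with what is drawn, `C=C[C:6]#[N+:2][O-:1].CC(C)(C)[C:4]#[CH:5]>>C=C[c:6]1[n:2][o:1][cH:5][c:4]1C(C)(C)C`. On one side you have the nitrile oxide `C=C[C:6]#[N+:2][O-:1]`, with a vinyl group on C6. On the other you have the alkyne `CC(C)(C)[C:4]#[CH:5]`, with a tert-butyl group on C4 and a hydrogen on C5. Now swap that alkyne for `COC[C:4]#[CH:5]`, and you have the second member, with a methoxymethyl group on C4. What has changed? One group, and it sits directly on an atom that gains a bond. C6-C4 forms, O1-C5 forms at the other end, and a ring of five atoms closes.

What can you reason from the drawings alone? The forecaster pictured the three methyl groups of tert-butyl around C4 at the spot where the new carbon-carbon bond would form. It reasoned that the methoxymethyl chain could rotate its methoxy end away. It argued that the oxygen of that chain should withdraw electrons mildly and help the alkyne as acceptor. The tert-butyl group was thought to donate weakly. The forecaster concluded that the methoxymethyl member should have the lower barrier, and it guessed a figure for the gap with the space around C4 as the main term.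

Unless the sentence names something else, read every energy as electronic energy at ωB97M-V/def2-TZVP on geometries from B3LYP-D3(BJ)/def2-SVP in the gas phase and every barrier as measured from the separated molecules. The blind forecast that the methoxymethyl member would have the lower barrier holds: the barrier in electronic energy above the separated molecules at ωB97M-V/def2-TZVP//B3LYP-D3(BJ)/def2-SVP in the gas phase for the methoxymethyl member, 14.2 kcal/mol, is lower than that for the tert-butyl member, 19.5 kcal/mol. As for the size of the gap, the blind forecast of 2.5 kcal/mol for the gap by which the methoxymethyl member would lie below the other, both barriers taken in electronic energy above the separated molecules at ωB97M-V/def2-TZVP//B3LYP-D3(BJ)/def2-SVP in the gas phase, came out 2.8 kcal/mol too small. Going from tert-butyl to methoxymethyl, the barrier in electronic energy above the separated molecules at ωB97M-V/def2-TZVP//B3LYP-D3(BJ)/def2-SVP in the gas phase of the methoxymethyl member lies 5.3 kcal/mol below that of the tert-butyl member.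

Now take each transition state in turn. Charges are IAO charges and bond orders are Wiberg bond orders in the IAO basis, at B3LYP-D3(BJ)/def2-SVP. The group stands on C4. The bond to ask about next is C6-C4. C6-C4 at the transition state of the methoxymethyl member, 2.25 Å, is shorter than that bond at the transition state of the tert-butyl member, 2.33 Å. And what do you see at the other end of the ring, at the carbon with the hydrogen? O1-C5 at the transition state of the tert-butyl member, 2.22 Å, is shorter than that bond at the transition state of the methoxymethyl member, 2.27 Å.

How evenly do the two bonds come along? At the transition state of the tert-butyl member, C6-C4 and O1-C5 are about equally far along, and C6-C4 and O1-C5 are about equally far along at the transition state of the methoxymethyl member. Where on the path do these saddle points stand? The transition state is early in both members.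

What about the charge on C4, the atom that carries the group? The charge on C4 at the transition state of the tert-butyl member, -0.07 e, is more positive than that at the transition state of the methoxymethyl member, -0.10 e. The two members are about the same in the charge on C6, the charge on O1 and the charge on C5, all at the transition state.

Where does the step end? You arrive at `C=Cc1nocc1C(C)(C)C` in one member and `C=Cc1nocc1COC` in the other, and the reaction energy in electronic energy between the separate, relaxed molecules of the two sides at ωB97M-V/def2-TZVP//B3LYP-D3(BJ)/def2-SVP in the gas phase for the methoxymethyl member, -84.9 kcal/mol, is lower than that for the tert-butyl member, -80.3 kcal/mol. The level of the geometries has its own barriers: the barrier in electronic energy above the separated molecules at B3LYP-D3(BJ)/def2-SVP in the gas phase for the tert-butyl member, 15.1 kcal/mol, is higher than that for the methoxymethyl member, 9.0 kcal/mol.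

Does the C6-C4 distance at the transition state go along with the barrier here?

In this pair the lower barrier in electronic energy above the separated molecules at ωB97M-V/def2-TZVP//B3LYP-D3(BJ)/def2-SVP in the gas phase goes with the shorter C6-C4 distance at the transition state.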